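Exam question: starting from `FC(F)[C:7]#[N+:5][S-:9].CO/[CH:8]=[CH:1]/C=O>>CO[C@H:8]1[C:7](C(F)F)=[N:5][S:9][C@@H:1]1C=O`, which bonds change, what does each reacting atom carry, and what barrier does the calculation give for the step?

The bonds to be made are C7-C8 and S9-C1; no bond breaks outright, while C7-N5 passes from triple to double as drawn and C8-C1 drops to a single bond. As drawn, from left to right, this step is a 1,3-dipolar cycloaddition of a nitrile sulfide to an alkene.

The nitrile sulfide is a chain of three reacting atoms: C7, N5 and S9. C7 carries a difluoromethyl group and is triple-bonded to N5. N5 bears the formal positive charge and is bonded to S9, which bears the formal negative charge. The two ends of this chain, C7 and S9, take up the new bonds, and N5 takes up none. The alkene supplies C8 and C1, joined by a double bond drawn trans. C8 carries a methoxy group and one hydrogen; C1 carries a formyl group and one hydrogen. As drawn, the carbon end of the chain is paired with the methoxy-bearing carbon, C8, and the sulfur end with the formyl-bearing carbon, C1. What is new in the product is a five-membered ring of C7, N5, S9, C1 and C8. It bears no formal charges, and C8 and C1, with their methoxy and formyl groups, are stereocentres as drawn.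

Gas phase, electronic energies, barriers from the separated molecules; the geometries come from B3LYP-D3(BJ)/def2-SVP. Between M06-2X/def2-TZVP and ωB97M-V/def2-TZVP this step's barrier moves by -1.5 kcal/mol: from 11.0 kcal/mol to 9.5 kcal/mol. Of its class 453 steps are computed alike: for them that move has a median of -1.4 kcal/mol, and eight of ten lie between -2.0 kcal/mol and -0.9 kcal/mol: this step lies inside that span. The barrier at M06-2X/def2-TZVP with the class's median added came within 0.6 kcal/mol of the barrier at ωB97M-V/def2-TZVP in eight of ten or more of these steps: allow for as much on a next step of the class. Tried on this step: 9.6 kcal/mol expected, 9.5 kcal/mol found at ωB97M-V/def2-TZVP: off by 0.1 kcal/mol, inside the allowance.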